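Two bonds have to break in `C[Si](C)(C)C[C@@H:9]1[CH:2]=[CH:3][CH2:6][O:1][S@@:8]1=O>>C[Si](C)(C)C/[CH:9]=[CH:2]\[CH:3]=[CH2:6].O=[S:8]=[O:1]`: C9-S8 and C6-O1. As drawn, from left to right, this step is a retro-hetero-Diels-Alder loss of sulfur dioxide from a sultine to a diene. Reading the drawing as a bench chemist, I see a six-membered ring made of C9, C2, C3, C6, O1 and S8, with the silicon-bearing methylene group on C9 and a second oxygen on S8. Once C9-S8 and C6-O1 are gone, the carbon chain has to rearrange its double bonds. C9-C2 rises to a double bond, C3-C6 rises to a double bond, and C2-C3 drops to a single bond. O1-S8 rises to a double bond, and sulfur and its two oxygens leave as sulfur dioxide. In the transition state the reacting atoms form a ring of six atoms, and its shape is exo.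

So what number do I write down for the barrier of this step? How high is the climb, where does the count start, and how far does the figure move when the method changes?

Before any figure, the terms of the count: what follows is electronic energy at ωB97M-V/def2-TZVP on geometries from B3LYP-D3(BJ)/def2-SVP in the gas phase wherever nothing else is named, with each barrier counted from the reactant at its lowest located minimum. For this ring, the calculation gives a barrier in electronic energy above the reactant at its lowest located minimum at ωB97M-V/def2-TZVP//B3LYP-D3(BJ)/def2-SVP in the gas phase that comes to 30.9 kcal/mol.

Now the starting point. The path itself begins in a minimum of its own at the reactant end, and a count can start there too. That route gives a barrier in electronic energy above the minimum at the reactant end of the path at ωB97M-V/def2-TZVP//B3LYP-D3(BJ)/def2-SVP in the gas phase that comes to 30.4 kcal/mol.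

Next comes the method, with the structures left untouched: keeping the structures of the saddle point and of the minima on both sides as B3LYP-D3(BJ)/def2-SVP gave them, the barrier in electronic energy above the reactant at its lowest located minimum in the gas phase is 22.5 kcal/mol at B3LYP-D3(BJ)/def2-SVP, 21.2 kcal/mol at B3LYP/6-31G(d), 26.0 kcal/mol at PBE0-D3(BJ)/def2-TZVP, 29.0 kcal/mol at ωB97X-D/6-311+G(d,p) and 30.9 kcal/mol at ωB97M-V/def2-TZVP. Each alternative can then be set against the method that supplied the structures, one swap at a time. For the first swap, in electronic energy in the gas phase, the change from B3LYP-D3(BJ)/def2-SVP to B3LYP/6-31G(d)//B3LYP-D3(BJ)/def2-SVP lowers the barrier, counted from the reactant at its lowest located minimum, by 1.3 kcal/mol. The second swap goes the other way: in electronic energy in the gas phase, the change from B3LYP-D3(BJ)/def2-SVP to PBE0-D3(BJ)/def2-TZVP//B3LYP-D3(BJ)/def2-SVP raises the barrier, counted from the reactant at its lowest located minimum, by 3.5 kcal/mol. For the third swap, in electronic energy in the gas phase, the change from B3LYP-D3(BJ)/def2-SVP to ωB97X-D/6-311+G(d,p)//B3LYP-D3(BJ)/def2-SVP raises the barrier, counted from the reactant at its lowest located minimum, by 6.5 kcal/mol.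

That leaves the far end of the step, the diene and sulfur dioxide. The structures' own method reports a reaction energy of 7.2 kcal/mol in electronic energy between the minima at the two ends of the path at B3LYP-D3(BJ)/def2-SVP in the gas phase. The step ends with a reaction energy of 5.9 kcal/mol in electronic energy between the minima at the two ends of the path at ωB97M-V/def2-TZVP//B3LYP-D3(BJ)/def2-SVP in the gas phase.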